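In `C[C:3](C)=[CH:9][CH2:2][O:5][S@@:6](=O)c1cccc([N+](=O)[O-])c1>>C[C:3](C)([CH:9]=[CH2:2])[S:6](=O)(c1cccc([N+](=O)[O-])c1)=[O:5]`, the bond to be made is C3-S6 and the bond to be broken is C2-O5. As drawn, from left to right, this step is a [2,3] rearrangement of an allyl sulfinate to an allyl sulfone. The reactant is a sulfinate ester, and O5 is the bridge between its carbon chain and S6. Beyond O5, S6 carries one doubly bonded oxygen and a benzene ring, and the drawing gives this sulfur a defined configuration. The benzene ring bears a nitro group meta to the sulfur. The carbon chain has three atoms: C2 is a methylene group bonded to O5, C9 bears one hydrogen, and C3 bears two methyl groups. C3-C9 is the double bond of the reactant. On the product side, C3-C9 drops to a single bond and C9-C2 rises to a double bond. C9 and C2 are a vinyl group in the product, with C2 as its terminal methylene. The new bond joins sulfur to the other end of the chain, with C9 between C2 and C3. C3 bears no hydrogen: its four partners are the two methyl groups, C9 and S6. O5-S6 rises to a double bond. Sulfur in the product is bonded to two doubly bonded oxygens, O5 among them, to the benzene ring and to C3, and the drawing gives it no configuration. Each barrier stands above the reactant at its lowest located minimum; the geometries are those optimised in the gas phase, and a solvent model enters by single-point energies on them; one level serves throughout, B3LYP-D3(BJ)/def2-SVP, and the energies are electronic. This step's barrier is 35.9 kcal/mol in the gas phase and 33.5 kcal/mol in a conductor-like polarizable continuum model of toluene; that makes a shift of -2.4 kcal/mol. Across the 98 steps counted in this class, eight of ten shifts lie from -2.4 kcal/mol to -1.4 kcal/mol, around a median of -1.7 kcal/mol; this step does not belong to those counted and lies at the lower edge of that span. Where a further step of this class comes in, its barrier in the gas phase less 1.7 kcal/mol stands for the one in the conductor-like model of toluene, in most cases within 0.7 kcal/mol, the farthest that the span runs from its median; the margin is on the shift alone, not on how true the continuum model is. With this step's own numbers the rule reads 35.9 kcal/mol less 1.7 kcal/mol, or 34.2 kcal/mol, and the calculation in the conductor-like model of toluene has 33.5 kcal/mol; the two lie 0.7 kcal/mol apart, inside the margin; without the 1.7 kcal/mol of the rule the gap is 2.4 kcal/mol.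

How often such an estimate holds was counted on some computed cases of the class; for further cases it may hold less often.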